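`CC(C)/[CH:2]=[S+:3]/[O-:4].C[C:5](C)=[CH:9]C(F)F`

An isopropyl group and one hydrogen sit on C2 of the sulfine `CC(C)/[CH:2]=[S+:3]/[O-:4]`. The alkene `C[C:5](C)=[CH:9]C(F)F` has two methyl groups on C5, and one hydrogen and a difluoromethyl group on C9. The drawn product is `CC(C)[C@H:2]1[S:3][O:4][C@H:9](C(F)F)[C:5]1(C)C`. The step drawn here, read from left to right, is a 1,3-dipolar cycloaddition of a sulfine (a thiocarbonyl oxide) to an alkene. This sulfine has two forms, and this step starts from the one with the larger group on carbon across from the oxygen; its barrier and reaction energy count from that form alone. In the sulfine, C2 is joined to S3 and S3 to O4, with a formal positive charge on S3 and a formal negative charge on O4. Two bonds form: C2-C5 links the sulfine carbon to the alkene carbon with the two methyl groups, and O4-C9 links the sulfine oxygen to the alkene carbon with the difluoromethyl group. C2-S3 drops to a single bond, and C5-C9 drops to a single bond. The product is drawn uncharged, and its five-membered ring runs C2, S3, O4, C9, C5, with a drawn configuration at C2 and at C9. At the transition state the reacting atoms form a ring of five atoms, in the exo arrangement, with the difluoromethyl group as the reference group. All barriers rest on electronic energies from B3LYP-D3(BJ)/def2-SVP; a barrier is counted from the separated molecules; nothing was optimised in a solvent model: the gas-phase geometries are kept, and the energy in such a model is computed on them as they are. The barrier of this step is 8.4 kcal/mol in the gas phase, 12.2 kcal/mol in a conductor-like polarizable continuum model of acetonitrile, a shift of +3.8 kcal/mol with the change of medium. In the class as counted, 492 steps, the shifts centre on a median of +2.5 kcal/mol, with eight of ten inside +1.2 kcal/mol to +3.6 kcal/mol; this step, itself counted, lies above that span. Should a further step of the class come up, to get the barrier in the conductor-like model of acetonitrile, add 2.5 kcal/mol to the one in the gas phase; the margin on that is 1.3 kcal/mol, the farthest that the span runs from its median; the margin is on the shift alone, not on how true the continuum model is; more than half of the median shift is margin here (1.3 kcal/mol of 2.5 kcal/mol): the direction carries to a further step, the size much less so. For the step at hand, 8.4 kcal/mol plus 2.5 kcal/mol gives 10.9 kcal/mol; computed in the conductor-like model of acetonitrile, the barrier is 12.2 kcal/mol; the two lie 1.3 kcal/mol apart, inside the margin; had nothing been added, 3.8 kcal/mol would lie between the two; a step past the span's end nearer the median may still be inside the margin, which goes by the longer side. The def2-SVP basis is too small for the bonds of oxidised sulfur. This step's gas-phase barrier is better taken from ωB97M-V/def2-TZVP, which on the same geometries gives 21.3 kcal/mol.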